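Notes on one hydrogen-for-methyl swap. Start with the drawing: `C[N@@H+:7](c1ccc(F)cc1)[BH3-:3].[CH2:4]=[O:6]>>C[N:7](c1ccc(F)cc1)[BH2:3].[CH3:4][OH:6]`. The donor `[BH3-:3][N@@H+:7](C)c1ccc(F)cc1` has H7 on N7 and H3 on B3, and these two atoms are bonded to each other. N7 also carries a methyl group and a fluorophenyl group. In the hydrogen member the partner is `[CH2:4]=[O:6]`, where C4 carries hydrogens and is double-bonded to O6. In the methyl member the partner is `C[CH:4]=[O:6]`, with a methyl group on C4. So the change sits directly on a reacting atom. Two bonds form, H7-O6 and H3-C4, and two break, H7-N7 and B3-H3. The alcohol that comes out is `CO` in one member and `CCO` in the other.

The forecaster reasoned that the methyl group would push electron density toward C4. It reasoned that C4 would then be less willing to accept H3. The methyl group should also add some repulsion beside the site where H3 arrives. The forecaster expected the hydrogen member to have the lower barrier. It guessed a definite size for the gap between the two barriers.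

Energies are given in electronic energy at ωB97M-V/def2-TZVP//B3LYP-D3(BJ)/def2-SVP in the gas phase and a barrier is counted from the separated molecules, unless something else is named. The blind forecast that the hydrogen member would have the lower barrier holds: the barrier in electronic energy above the separated molecules at ωB97M-V/def2-TZVP//B3LYP-D3(BJ)/def2-SVP in the gas phase for the methyl member, 5.7 kcal/mol, is higher than that for the hydrogen member, 2.6 kcal/mol. As for the size of the gap, the blind forecast of 3.0 kcal/mol for the gap by which the hydrogen member would lie below the other, both barriers taken in electronic energy above the separated molecules at ωB97M-V/def2-TZVP//B3LYP-D3(BJ)/def2-SVP in the gas phase, came out 0.1 kcal/mol too small, which counts as a hit. Going from one member to the other, the barrier in electronic energy above the separated molecules at ωB97M-V/def2-TZVP//B3LYP-D3(BJ)/def2-SVP in the gas phase of the methyl member lies 3.1 kcal/mol above that of the hydrogen member.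

Now the transition states. The bond orders are of Wiberg's kind, in the IAO basis, at B3LYP-D3(BJ)/def2-SVP. The transition state is early in both members.

The methyl group stands on C4, and H3 leaves B3 for that atom. The bonds to ask about next are H3-C4 and B3-H3. The two members are about the same in the mean share of their change in bond order that the four forming and breaking bonds have made, the share of its change in bond order that H3-C4 has made, the share of its change in bond order that B3-H3 has made and the synchronicity, all at the transition state. At the transition state of the hydrogen member, H3-C4 is further along than H7-O6, and at the transition state of the hydrogen member, B3-H3 and H3-C4 are about equally far along. H3-C4 is further along than H7-O6 at the transition state of the methyl member, and B3-H3 and H3-C4 are about equally far along at the transition state of the methyl member.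

Then the other hydrogen, H7, on its way from N7 to O6. The share of its change in bond order that H7-O6 has made at the transition state of the hydrogen member, 24%, is smaller than that at the transition state of the methyl member, 30%. On the bond it leaves, H7-N7 has made 24% of its change in bond order at the transition state of the hydrogen member, and H7-N7 has made 29% of its change in bond order at the transition state of the methyl member. At the transition state of the hydrogen member, H7-O6 and H7-N7 are about equally far along. H7-O6 and H7-N7 are about equally far along at the transition state of the methyl member.

Now the far end of the step, with the aminoborane `BN(C)c1ccc(F)cc1` and the alcohol apart: the reaction energy in electronic energy between the separate, relaxed molecules of the two sides at ωB97M-V/def2-TZVP//B3LYP-D3(BJ)/def2-SVP in the gas phase for the hydrogen member, -27.7 kcal/mol, is lower than that for the methyl member, -21.9 kcal/mol.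

One more pair of barriers closes these notes: the barrier in electronic energy above the separated molecules at B3LYP-D3(BJ)/def2-SVP in the gas phase for the methyl member, -1.8 kcal/mol, is higher than that for the hydrogen member, -5.0 kcal/mol.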